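Before any number is trusted, what do the drawn structures say? In `N[CH:9]=O` the carbon C9 carries an amino group, a doubly bonded oxygen and the hydrogen H9. In `C=[C:5]=[NH+:7][C-:1]=C` the positively charged nitrogen N7 stands between two carbons: C5, doubly bonded both to N7 and to a terminal methylene group, and C1, which bears the negative formal charge and a methylene group of its own. The product is `C=[CH:5][NH:7][C:1](=C)[C:9](N)=O`. Reading one drawing against the other, C9-C1 forms, C5-H9 forms and C9-H9 breaks, all in the same step. The amide carbon ends up on C1 and its former hydrogen on C5, with N7 between them.

What has to be known before a barrier can be quoted? A convention is needed, and here it is: energies are given in electronic energy at B3LYP-D3(BJ)/def2-SVP in the gas phase, unless something else is named, and a barrier is counted from the separated molecules. The saddle point and the minima on both sides were optimised at B3LYP-D3(BJ)/def2-SVP; the two other levels are single points on those structures.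

How far does the barrier of this step differ once the level is exchanged, and in which direction? Take the level closest in name to begin with: set against B3LYP-D3(BJ)/def2-SVP, B3LYP/def2-SVP//B3LYP-D3(BJ)/def2-SVP raises the barrier, counted from the separated molecules, by 4.9 kcal/mol, both in electronic energy in the gas phase. What does the remaining level do to the same quantity? Here, set against B3LYP-D3(BJ)/def2-SVP, M06-2X/def2-TZVP//B3LYP-D3(BJ)/def2-SVP raises the barrier, counted from the separated molecules, by 1.6 kcal/mol, both in electronic energy in the gas phase.

And how high is the barrier itself in each case? At the geometry's own level the calculation finds a 4.5 kcal/mol barrier in electronic energy above the separated molecules at B3LYP-D3(BJ)/def2-SVP in the gas phase. The single points on the same structures yield a 9.4 kcal/mol barrier in electronic energy above the separated molecules at B3LYP/def2-SVP//B3LYP-D3(BJ)/def2-SVP in the gas phase. For the remaining level the result is a 6.1 kcal/mol barrier in electronic energy above the separated molecules at M06-2X/def2-TZVP//B3LYP-D3(BJ)/def2-SVP in the gas phase.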